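Student: What happens to the atoms when the hydroxyl group of this small molecule passes from one carbon to the other, and what barrier does the calculation give for it?

Tutor: Look at the groups around the reacting atoms in the reaction as drawn: `N/[CH:4]=[N:2]/[CH2:5][OH:9]>>N[CH:4]([N:2]=[CH2:5])[OH:9]`. A class means here the same pattern of bonds that form, break or change their order, between the same elements; its members are steps of two public data sets, computed anew.

The reactant is an unbranched chain of five heavy atoms: an amino nitrogen, C4, N2, C5 and O9. C4 carries the amino group and one hydrogen, and a double bond joins it to N2. N2 carries no hydrogen; its two neighbours are C4 and C5. C5 carries two hydrogens and the hydroxyl group, whose oxygen is O9. Along the chain, O9 stands three bonds away from C4, by way of C5 and N2. Neither molecule carries a formal charge, and the two are isomers.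

Which bonds must change? C5-O9 breaks and C4-O9 forms, and O9 keeps its hydrogen on both sides of the arrow. C4-N2 drops to a single bond, and C5-N2 rises to a double bond. The amino group stays on C4, and none of its bonds stands among those that change. At the saddle point, the reacting atoms C4, N2, C5 and O9 form a ring of four atoms.

In the product, C4 bears the amino group, the hydroxyl group and one hydrogen, with a single bond to N2, and C5 is a methylene end.

Electronic energies in the gas phase, barriers from the minimum at the reactant end of the path; both levels on geometries from B3LYP-D3(BJ)/def2-SVP. From M06-2X/def2-TZVP to ωB97M-V/def2-TZVP this step's barrier goes from 64.4 kcal/mol to 59.9 kcal/mol: by -4.5 kcal/mol. Eight of ten of the 72 steps of its class computed alike show a move between -4.5 kcal/mol and -2.5 kcal/mol, with a median of -3.7 kcal/mol: this step lies at the lower edge of that span. For a next step of this class computed alike: add the class's median to the barrier at M06-2X/def2-TZVP and allow for 1.2 kcal/mol: in eight of ten or more of these steps the sum lay that near the barrier at ωB97M-V/def2-TZVP. On this step itself 64.4 kcal/mol with the median added gives 60.7 kcal/mol, 0.8 kcal/mol from the 59.9 kcal/mol at ωB97M-V/def2-TZVP: within that allowance; without the median added the miss is 4.5 kcal/mol; this step is itself among the 72 steps counted.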